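In `C[CH:2]=[C:9]=O.BrC=[C:3]=[O:1]>>C[C@H:2]1[C:9](=O)[O:1]/[C:3]1=C\Br`, the bonds to be made are C2-C3 and C9-O1, and the bonds that drop to a single bond are C2-C9 and C3-O1. As drawn, from left to right, this step is a [2+2] cycloaddition of two ketenes to a 4-alkylidene beta-lactone (the diketene type).

The molecule on the left, `C[CH:2]=[C:9]=O`, is methylketene: C2 carries a methyl group and one hydrogen and is double-bonded to C9, and C9 is double-bonded to an oxygen atom that bears no label. The second molecule, `[O:1]=[C:3]=CBr`, is bromoketene: its unlabelled terminal carbon carries a bromine atom and one hydrogen and is double-bonded to C3, and C3 is double-bonded to O1. C9 and C3 are the central ketene carbons, and each is bonded to two atoms only, both through double bonds. The two molecules do not react at corresponding positions. Methylketene engages the substituted end C2 and the central C9, across its carbon-carbon double bond; bromoketene engages the central C3 and the oxygen O1, across its carbon-oxygen double bond. The carbon-oxygen double bond at C9 and the carbon-carbon double bond from C3 to the bromine-bearing carbon stand outside the bonds that change, and both are drawn on the two sides of the reaction. The product, `C[C@H:2]1[C:9](=O)[O:1]/[C:3]1=C\Br`, is new in its four-membered ring of C2, C3, O1 and C9: C2 is now a stereocentre bearing the methyl group and one hydrogen, C9 is a carbonyl carbon bonded to the ring oxygen O1, and C3 bears that ring oxygen and the exocyclic double bond, with its geometry defined as drawn.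

Barriers from the separated molecules, in electronic energy, in the gas phase, on geometries optimised at B3LYP-D3(BJ)/def2-SVP. This step's barrier is 12.8 kcal/mol at M06-2X/def2-TZVP and 12.3 kcal/mol at ωB97M-V/def2-TZVP: it moves by -0.5 kcal/mol. The 266 steps of its class computed alike show -0.9 kcal/mol in the median for that change, eight of ten between -1.8 kcal/mol and -0.3 kcal/mol: this step lies inside that span. The barrier at M06-2X/def2-TZVP with the class's median added came within 0.9 kcal/mol of the barrier at ωB97M-V/def2-TZVP in eight of ten or more of these steps: allow for as much on a next step of the class. For this step too the sum came within the allowance: 11.9 kcal/mol, 0.4 kcal/mol from its barrier at ωB97M-V/def2-TZVP.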